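`C/[N+:9]([CH2-:6])=[CH:8]\C.C/[CH:4]=[CH:2]\CC#N`

Let us start with what has to be made and what has to change. We have two bonds to make, C8-C4 and C6-C2. In the drawing C8-N9 drops to a single bond and C4-C2 drops to a single bond. Here is the step as drawn: `C/[N+:9]([CH2-:6])=[CH:8]\C.C/[CH:4]=[CH:2]\CC#N>>C[N:9]1[CH2:6][C@@H:2](CC#N)[C@@H:4](C)[C@H:8]1C`. The step drawn here, read from left to right, is a 1,3-dipolar cycloaddition of an azomethine ylide to an alkene.

Let us read the left side slowly. In the azomethine ylide, N9 carries a methyl group and a formal positive charge. It is joined to C6, a methylene end with a formal negative charge, and it is doubly bonded to C8, which carries a methyl group. In the alkene, C4 carries a methyl group and C2 carries a methylene that bears the cyano group, and C4 and C2 are doubly bonded. Each end of the ylide meets one end of the alkene: C6 meets C2, and C8 meets C4. On the right of the arrow we count a ring of five atoms, N9, C6, C2, C4 and C8, with N9 still carrying its methyl group and with no formal charge left anywhere. C2, C4 and C8 are all drawn as stereocentres. The transition state we follow is endo, with the methyl group on C4 as the reference group.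

Now we want a scale for the walk along the path. The setting, unless another is named: electronic energy, B3LYP-D3(BJ)/def2-SVP, the gas phase, with a barrier measured from the complex of the two partners. For the bonds, the bond orders are of Wiberg's kind, in the IAO basis.

Where does the transition state lie? The transition state comes at 27% of the stretch of the path in which the bonds change. The bonds to look at are C8-C4 and C6-C2. At 27% of the stretch of the path in which the bonds change, the electronic energy at B3LYP-D3(BJ)/def2-SVP in the gas phase is 1.5 kcal/mol above the complex of the two partners, with C8-C4 at 2.50 Å (bond order 0.23), C6-C2 at 2.52 Å (0.23). For the height of this saddle point, the calculation gives a barrier that comes to 1.5 kcal/mol above the complex of the two partners, in electronic energy at B3LYP-D3(BJ)/def2-SVP in the gas phase. Beside it stands a barrier that comes to 2.7 kcal/mol above the complex of the two partners, in electronic energy at ωB97M-V/def2-TZVP//B3LYP-D3(BJ)/def2-SVP in the gas phase.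

How far have the two forming bonds come at the transition state? At the transition state the two forming bonds stand, on average, at 19% of their change in bond order; under 40% counts as early and over 60% as late, so it is early; the per cent of the stretch measures something else, the place on the way. Has either of C8-C4 and C6-C2 come further at the transition state? C8-C4 and C6-C2 are about equally far along at the transition state. And over the whole path, do C6-C2 and C8-C4 change together or one after the other? Along the path C6-C2 and C8-C4 change together. The path runs in one stage.

We go on along the path and stay with the atoms C8, C4, C6 and C2. At 74% of the stretch of the path in which the bonds change, the electronic energy at B3LYP-D3(BJ)/def2-SVP in the gas phase is 19.7 kcal/mol below the complex of the two partners, with C8-C4 at 1.99 Å (bond order 0.75), C6-C2 at 1.96 Å (0.76). The point at 74% of that stretch is not the path's end: its energy stands 36.2 kcal/mol above the minimum at the product end of the path. The step as a whole comes out with a -55.9 kcal/mol reaction energy between the minima at the two ends of the path, in electronic energy at B3LYP-D3(BJ)/def2-SVP in the gas phase. For steps much like this one the more reliable ωB97M-V/def2-TZVP puts the reaction energy about 6 kcal/mol lower than B3LYP-D3(BJ)/def2-SVP does, which would make it about -62 kcal/mol for this step.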